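What does this bicyclic compound give off when it opens, and how high is the barrier to that step?

Start with the drawing: `C[C@@:5]12[N:6]=[N:1][C@@H:8]([N:4]=[N:10]1)[C:11](CO)=[C:9]2C>>C[c:5]1[n:6][n:1][cH:8][c:11](CO)[c:9]1C.[N:4]#[N:10]`. The bridgehead C5 carries a methyl group and the bridgehead C8 a hydrogen. C9, next to C5, carries another methyl group, and C11, next to C8, a hydroxymethyl group. As drawn, from left to right, this step is a retro-Diels-Alder loss of dinitrogen from the bicyclic adduct of an azine and an alkyne.

Three two-atom bridges join C5 and C8, each drawn with a double bond: N6 and N1, N10 and N4, C9 and C11. N6 and N10 are both attached to C5, while N1 and N4 are both attached to C8. C5-N10 breaks and N4-C8 breaks in the same step. N10-N4 rises to a triple bond, and that pair of atoms leaves as dinitrogen. What remains is one six-membered ring with two neighbouring nitrogens and all its ring bonds drawn alike. C5 now has N6 and C9 as its ring neighbours, and C8 has N1 and C11.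

Barriers from the reactant at its lowest located minimum, in electronic energy, in the gas phase, on geometries optimised at B3LYP-D3(BJ)/def2-SVP. The barrier of this step: 2.0 kcal/mol at B3LYP-D3(BJ)/def2-SVP; 3.5 kcal/mol at ωB97M-V/def2-TZVP; the move, +1.5 kcal/mol. In its class 54 steps are computed alike, median move +0.9 kcal/mol; eight of ten moves range from +0.7 kcal/mol to +1.1 kcal/mol: this step lies over the upper end of that span. On a next step computed alike the B3LYP-D3(BJ)/def2-SVP barrier and the class's median together estimate the barrier that ωB97M-V/def2-TZVP would give, allowance 0.2 kcal/mol: eight of ten or more of the counted steps lay inside. By themselves this step's two barriers differ by 1.5 kcal/mol; after the median is added the sum, 2.9 kcal/mol, stands 0.6 kcal/mol away, outside the allowance. This step is itself among the 54 steps counted.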